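`[CH2:2]=[S+:4][O-:9].COC(=O)[CH:8]=[CH2:3]>>COC(=O)[C@H:8]1[CH2:2][S:4][O:9][CH2:3]1`

`[CH2:2]=[S+:4][O-:9].CO[CH:8]=[CH2:3]>>CO[C@H:8]1[CH2:2][S:4][O:9][CH2:3]1`

One class holds both reactions shown: taken from left to right as drawn, either one is a 1,3-dipolar cycloaddition of a sulfine (a thiocarbonyl oxide) to an alkene.

Same in both reactions: the sulfine on the left-hand side, with C2 double-bonded to S4 and O9 on S4, S4 carrying a formal plus charge and O9 a formal minus charge. Beside it stands an alkene with its double bond between C8 and C3. The right-hand side is one molecule, a five-membered ring running C8, C2, S4, O9, C3 and back to C8. New on that side are the bonds C2-C8 and O9-C3. C2-S4 drops to a single bond, C8-C3 drops to a single bond, and the formal charges are gone. The one changed group sits directly on C8, an atom whose bonds change, on both sides. In the methoxycarbonyl member it is the methoxycarbonyl group, joined to C8 through its carbonyl carbon. In the methoxy member it is the methoxy group, joined to C8 through its oxygen.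

Lower means more negative or less positive, and a lower member is named only where the two differ by more than 1.0 kcal/mol; the four numbers rest on the structures optimised at B3LYP-D3(BJ)/def2-SVP, on which the harmonic frequencies are computed at the same level; a reaction energy is, for both members, the difference between the separate, relaxed molecules of the two sides, left-hand side subtracted from right-hand side; the four reaction energies are computed at B3LYP-D3(BJ)/def2-SVP for the gas phase; in the free energies the temperature is 298.15 K and each molecule is an ideal gas at 1 atm; both reactions join two molecules into one; the entropy lost with the free motion of two molecules enters only the free energy, with a plus sign.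

The methoxycarbonyl member has a reaction energy of -44.0 kcal/mol in electronic energy, the methoxy member one of -39.9 kcal/mol; the difference comes to 4.1 kcal/mol, and the lower value belongs to the methoxycarbonyl member.

The reaction energies in free energy are -26.2 kcal/mol (the methoxycarbonyl member) and -22.2 kcal/mol (the methoxy member), so that the methoxycarbonyl member lies 4.0 kcal/mol lower.

The difference, the methoxy member's reaction energy less the methoxycarbonyl member's, is itself a reaction energy: that of a formal exchange, the methoxy member's reaction run forwards and the methoxycarbonyl member's run backwards.

Between electronic energy and free energy the shifts in reaction energy are +17.8 kcal/mol for the methoxycarbonyl member, +17.7 kcal/mol for the methoxy member: the difference goes from +4.1 kcal/mol to +4.0 kcal/mol, a change of 0.1 kcal/mol.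

In this class, where 480 pairs of 376 reactions are counted, one reaction energy shifts by 18.6 kcal/mol and a pair's difference by 0.5 kcal/mol (median sizes); in eight pairs out of ten the difference changes by 1.0 kcal/mol at most; ranking is possible in electronic energy for 374 pairs: in free energy the ranking comes out the same in 337, opposite in none, too close to call in 37; this pair is part of that count.

On a further pair from this class, take the difference in free energy to be its value in electronic energy: within 1.0 kcal/mol of that value eight times out of ten; the ranking is kept in 337 of 374 ranked pairs; one reaction energy alone shifts by 18.6 kcal/mol in the median, at least double the 0.5 kcal/mol of a difference; the accuracy of the harmonic treatment is not what these counts test.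

For this pair the rule is off by 0.1 kcal/mol, a miss within the 1.0 kcal/mol that covers eight pairs in ten; the methoxycarbonyl member stays the lower member, in electronic energy and in free energy.

How often such an estimate holds was counted on some computed cases of the class; for further cases it may hold less often.

Oxidised sulfur needs a larger basis than def2-SVP. With the geometries unchanged, a better level, ωB97M-V/def2-TZVP, gives electronic reaction energies of -34.6 kcal/mol for the methoxycarbonyl member and -30.6 kcal/mol for the methoxy member.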